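The ring of atoms in which the bonds change is to be traced in `C[C@@:1](C(F)F)([CH2:3][CH:9]=[CH2:7])[CH:8]=[CH2:2]>>C/[C:1](C(F)F)=[CH:8]\[CH2:2][CH2:7][CH:9]=[CH2:3]`. The step drawn here, read from left to right, is a Cope rearrangement. At the saddle point the reacting atoms form that ring, six atoms in a chair: C1, C3, C9, C7, C2 and C8. The reactant is an open-chain diene built on C1, a stereocentre that bears a methyl group, a difluoromethyl group, a vinyl group attached through C8, with its double bond C8-C2, and an allyl group attached through C3, with its double bond C9-C7. C2 and C7 are the methylene ends of these two double bonds. In the step, C3-C1 breaks and C7-C2 forms. C7-C9 drops to a single bond, and C8-C2 drops to a single bond. C9-C3 rises to a double bond, and C1-C8 rises to a double bond. In the product, again an open-chain diene, C1 is an alkene carbon and no longer a stereocentre, C2 and C7 are methylene groups joined by the new bond, and C3 is a methylene end. Both barriers count from the reactant at its lowest located minimum, at B3LYP-D3(BJ)/def2-SVP in the gas phase, with geometries and harmonic frequencies of that level; in this class one molecule passes through the saddle point. To the electronic barrier is added the change in zero-point energy, the energy that a molecule's vibrations keep even at absolute zero. This step has an electronic barrier of 31.4 kcal/mol; with zero-point energy it stands at 30.6 kcal/mol: a correction of -0.8 kcal/mol. 506 of this class's steps give a median correction of -1.1 kcal/mol; their middle four fifths span -1.5 kcal/mol to -0.5 kcal/mol; the step told here lies inside that range. On a further step of the class take 1.1 kcal/mol off the electronic barrier and keep a margin of 0.6 kcal/mol: that held in at least four of five counted steps. Tried on this step: 31.4 kcal/mol with 1.1 kcal/mol taken off comes to 30.3 kcal/mol; the calculation gives 30.6 kcal/mol: 0.3 kcal/mol off, inside the margin. B3LYP-D3(BJ)/def2-SVP puts this step's electronic barrier too low: on the same geometries ωB97M-V/def2-TZVP gives 38.5 kcal/mol.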